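How does this hydrogen get from one carbon to the other, and how high is the barrier?

Let us start from the drawing: `COc1ccc([CH2:1][C:3][O:6]C)cc1>>COc1ccc(/[CH:1]=[CH:3]\[O:6]C)cc1`. On the left, C3 carries just two bonds, one to C1 and one to O6, and O6 bears a methyl group. C1 carries H1, a second hydrogen and a benzene ring, and that ring has a methoxy group para to C1. On the right, the former H1 is bonded to C3. The step drawn here, read from left to right, is a 1,2-shift of hydrogen in a singlet carbene. The drawing asks for this: H1-C3 forms, H1-C1 breaks, and C1-C3 rises to a double bond.

That leaves several open questions. Where does H1 stand at the saddle point? How far has each bond come there? What happens to the charges on C1 and C3? How high is the climb, and where does the step end?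

Take the geometry. The calculation starts from an H1-C1 distance of 1.10 Å at the reactant end of the path. H1 then stands at 1.32 Å for H1-C3 and 1.33 Å for H1-C1 at the transition state. The path ends with an H1-C3 distance of 1.10 Å at the product end of the path. The saddle point is central.

Now the bonds. The charges are IAO charges and the bond orders are of Wiberg's kind, in the IAO basis, at B3LYP-D3(BJ)/def2-SVP. For the moving hydrogen, the calculation has a bond order of 0.45 for H1-C3 at the transition state and a bond order of 0.46 for H1-C1. H1-C3 has covered 47% of the way to its product bond order, and H1-C1 has covered 51% of the way to its product bond order. The two forming and breaking bonds have made 49% of their change in bond order on average, with a synchronicity of 0.96 at the transition state. Around the moving hydrogen, the optimised structure has a bond order of 1.43 for C1-C3 at the transition state and a bond order of 1.22 for O6-C3. Along the path the bonds change in one stage.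

Next, the two carbons. For C1, the calculation places a charge of -0.29 e on C1 at the reactant end of the path beside a charge of -0.21 e on C1 at the transition state. For C3, the pair is a charge of -0.01 e on C3 at the reactant end of the path and a charge of -0.10 e on C3 at the transition state.

That brings us to your second question, the climb. Barriers are counted from the minimum at the reactant end of the path; unless something else is named they are given in electronic energy, in the gas phase, at ωB97M-V/def2-TZVP//B3LYP-D3(BJ)/def2-SVP. To get across, the molecule has to pass a 24.0 kcal/mol barrier in electronic energy above the minimum at the reactant end of the path at ωB97M-V/def2-TZVP//B3LYP-D3(BJ)/def2-SVP in the gas phase. The step closes with a reaction energy in electronic energy between the minima at the two ends of the path at ωB97M-V/def2-TZVP//B3LYP-D3(BJ)/def2-SVP in the gas phase that comes to -45.8 kcal/mol.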